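`CC(C)(C)[C@H:6]([CH:4]=[CH2:7])[O:9][C:3](C)=[CH2:5]>>CC(C)(C)/[CH:6]=[CH:4]\[CH2:7][CH2:5][C:3](C)=[O:9]`

`CC(C)C[C@H:6]([CH:4]=[CH2:7])[O:9][C:3](C)=[CH2:5]>>CC(C)C/[CH:6]=[CH:4]\[CH2:7][CH2:5][C:3](C)=[O:9]`

Each of the two reactions drawn here, read from left to right, is a Claisen-type [3,3]-sigmatropic rearrangement of an allyl vinyl or allyl aryl ether, sulfide or amine.

The single change between the two structures is the group on C6: a tert-butyl group in the tert-butyl member, an isobutyl group in the isobutyl member. In the tert-butyl member a quaternary carbon is bonded directly to C6; in the isobutyl member a methylene carbon is bonded to C6, and the branch point stands one atom out from it. The rest of the two reactants is drawn alike. Each is an allyl vinyl ether: O9 joins C6 to C3, C3 carries a methyl group and a double bond to the methylene end C5, and C6 carries a hydrogen and the vinyl unit of C4 and C7 beside the varied group. In both reactions C5-C7 forms and O9-C6 breaks, within a ring of six reacting atoms: O9, C3, C5, C7, C4 and C6. C3-O9 and C6-C4 each rise to a double bond; C5-C3 and C4-C7 each drop to a single bond. The varied group thus stands on one end of the bond that breaks. Each product is a methyl ketone with C3 as its carbonyl carbon and O9 as its oxygen, joined through C5 and C7 to C4; the double bond C6-C4 carries the varied group on C6 and is drawn cis.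

No structure is optimised anew for either level: the geometries are those of B3LYP-D3(BJ)/def2-SVP; gaps of 1.0 kcal/mol or less are left uncalled; the zero of both barriers is the reactant at its lowest located minimum; every barrier below is an electronic energy in the gas phase.

The tert-butyl member comes to a barrier of 40.3 kcal/mol at M06-2X/def2-TZVP, the isobutyl member to one of 37.0 kcal/mol; between the two lies a gap of 3.3 kcal/mol, the isobutyl member being the lower.

At ωB97M-V/def2-TZVP, the tert-butyl member has a barrier of 39.2 kcal/mol and the isobutyl member one of 36.1 kcal/mol: the isobutyl member has the lower barrier, by 3.1 kcal/mol.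

The tert-butyl member's barrier moves by -1.1 kcal/mol from M06-2X/def2-TZVP to ωB97M-V/def2-TZVP, the isobutyl member's by -0.9 kcal/mol; the isobutyl member's barrier less the tert-butyl member's makes a gap of -3.3 kcal/mol before the change and of -3.1 kcal/mol after, a move of 0.2 kcal/mol.

With 1,459 pairs of 1,490 reactions of this class counted, the median size of a barrier's move is 1.2 kcal/mol, that of a gap's move 0.2 kcal/mol; 0.4 kcal/mol or less is the move of eight gaps in ten; counted over the 820 pairs whose gap is called at M06-2X/def2-TZVP: the same order at ωB97M-V/def2-TZVP in 753, the other order in none, too close to call in 67; the count takes in this pair too.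

Where a further pair of the class comes in, the gap at ωB97M-V/def2-TZVP is estimated as the gap at M06-2X/def2-TZVP, plus or minus 0.4 kcal/mol in eight cases of ten; a single barrier is another matter: its median move, 1.2 kcal/mol, is at least twice the gap's, 0.2 kcal/mol; the 0.4 kcal/mol comes from the spread of the gaps' moves and says nothing of the error of either level.

This pair's own move of the gap, 0.2 kcal/mol, lies within the 0.4 kcal/mol that covers eight cases of ten; the isobutyl member has the lower barrier at M06-2X/def2-TZVP and at ωB97M-V/def2-TZVP alike: the order holds.

How often such an estimate holds was counted on some computed cases of the class; for further cases it may hold less often.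

Each member's transition state is a boat; the chair paths are not compared here.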